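Let us start with what sits where, using the methyl member as our drawing: `C[C:7]#[N+:3][S-:6].CO/[CH:1]=[CH:2]/C=O>>CO[C@H:1]1[C:7](C)=[N:3][S:6][C@@H:2]1C=O`. On the left, the small molecule `C[C:7]#[N+:3][S-:6]` has C7, N3 and S6 in a chain, with a formal plus on N3 and a formal minus on S6, and its methyl group sits on C7. The other molecule, `CO/[CH:1]=[CH:2]/C=O`, has a carbon-carbon double bond between C1 and C2. C1 carries the methoxy group, C2 carries the aldehyde group, and each of the two also bears one hydrogen.

Now the bonds on the board. C7-C1 forms and S6-C2 forms, and these are the two new bonds. C1-C2 drops to a single bond. C7-N3, drawn as a triple bond on the left, stands as a double bond on the right. The drawn product, `CO[C@H]1C(C)=NS[C@@H]1C=O`, has a five-membered ring of three carbons, one nitrogen and one sulfur. Its methoxy group and its aldehyde group sit on neighbouring ring carbons.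

What differs from one member to the next? Only the group on C7, and C7 is itself one of the reacting atoms. The partner with the methoxy and aldehyde groups is the same in all four members. The hydrogen member has `[CH:7]#[N+:3][S-:6]`, with a hydrogen on C7. The cyanomethyl member has `N#CC[C:7]#[N+:3][S-:6]`, where a methylene carbon stands between C7 and the cyano group. The difluoromethyl member has `FC(F)[C:7]#[N+:3][S-:6]`, where the carbon bound to C7 carries two fluorines and one hydrogen.

We can sort these as drawn. Three members put a carbon on C7, and one puts a hydrogen there. Among the three, the methyl group has hydrogens alone on that carbon, the difluoromethyl group has its two fluorines there, and the cyanomethyl group has its cyano group there. In all four products C7 is a ring atom joined to C1, the carbon with the methoxy group, and the varied group stays on C7 outside the ring.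

What would one expect for the barriers from the drawings alone? The forecaster reasoned that a group pulling electron density out of C7 would make that carbon a better partner for the methoxy-bearing C1, a premise that probably mistakes the polarity, since C1 is the electrophilic end of the double bond and C2 the nucleophilic one. The forecaster judged that the difluoromethyl group would pull hardest, and it expected that this member would have the lowest barrier. The forecaster expected that the cyanomethyl group would pull less through its saturated carbon and would still give a barrier beneath that of the hydrogen member. On the forecaster's premise, the hydrogen member should have no such activation at C7, and it was expected to come third. The forecaster argued that the methyl group would be a weak donor and would raise the energy of the empty orbital at C7, and it expected that this member would have the highest barrier.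

Now we need energies, and we fix the convention on the board: the level is ωB97M-V/def2-TZVP//B3LYP-D3(BJ)/def2-SVP in the gas phase and the energies are given in electronic energy, unless something else is named; a barrier is counted from the separated molecules. As to the ranking of the four, the blind forecast that the barriers would rise in the order the difluoromethyl member, the cyanomethyl member, the hydrogen member and the methyl member does not hold: in rising order of the barrier in electronic energy above the separated molecules at ωB97M-V/def2-TZVP//B3LYP-D3(BJ)/def2-SVP in the gas phase: the cyanomethyl member, 7.9 kcal/mol; the difluoromethyl member, 9.5 kcal/mol; the methyl member, 11.4 kcal/mol, and the hydrogen member, 11.7 kcal/mol, about the same. Across the series we have a range of 3.8 kcal/mol between the lowest and the highest value of the barrier in electronic energy above the separated molecules at ωB97M-V/def2-TZVP//B3LYP-D3(BJ)/def2-SVP in the gas phase in the series.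

Next we go to the saddle point and look at the bonds in the making. For these we need one convention of our own: the bond orders are of Wiberg's kind, in the IAO basis, at B3LYP-D3(BJ)/def2-SVP. On the position along the path, the transition state is early in all four members. We begin with the carbon-carbon contact, where the calculation has C7-C1 at 2.07 Å at the transition state of the methyl member and C7-C1 at 2.07 Å at the transition state of the hydrogen member. The two groups with fluorine or a cyano group come next, with C7-C1 at 2.08 Å at the transition state of the difluoromethyl member and C7-C1 at 2.10 Å at the transition state of the cyanomethyl member.

How evenly do the two new bonds grow? For the first pair of members we read a synchronicity of 0.77 at the transition state of the methyl member and a synchronicity of 0.75 at the transition state of the hydrogen member. The second pair shows a synchronicity of 0.75 at the transition state of the difluoromethyl member and a synchronicity of 0.78 at the transition state of the cyanomethyl member.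

Let us take the members bond by bond, starting with the hydrogen member. C7-C1 has covered 38% of the way to its product bond order at the transition state of the hydrogen member, and S6-C2 has covered 23% of the way to its product bond order. C7-C1 is further along than S6-C2 at the transition state of the hydrogen member. The difluoromethyl group on C7 comes next. C7-C1 has covered 37% of the way to its product bond order at the transition state of the difluoromethyl member, and S6-C2 has covered 22% of the way to its product bond order. At the transition state of the difluoromethyl member, C7-C1 is further along than S6-C2. We write the methyl member beneath these: C7-C1 has covered 40% of the way to its product bond order at the transition state of the methyl member, and S6-C2 has covered 25% of the way to its product bond order. The cyanomethyl member completes the board: C7-C1 has covered 37% of the way to its product bond order at the transition state of the cyanomethyl member, and S6-C2 has covered 23% of the way to its product bond order.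

One quantity remains for us to put up, the reaction energy. In rising order of the reaction energy in electronic energy between the separate, relaxed molecules of the two sides at ωB97M-V/def2-TZVP//B3LYP-D3(BJ)/def2-SVP in the gas phase: the difluoromethyl member, -48.1 kcal/mol, and the cyanomethyl member, -47.4 kcal/mol, about the same; the hydrogen member, -41.7 kcal/mol; the methyl member, -39.8 kcal/mol. Does the reaction energy go along with the barrier here? Among the four members, in every pair that differs in both, the lower barrier in electronic energy above the separated molecules at ωB97M-V/def2-TZVP//B3LYP-D3(BJ)/def2-SVP in the gas phase goes with the lower reaction energy between the separate, relaxed molecules of the two sides; in one further pair the barrier differs though the reaction energy does not.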